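The bonds to be made and broken can be read off the labelled reaction `CC/[CH:3]=[CH:8]/[CH2:6][SiH:5](C)C>>CC[C@H:3]([CH:8]=[CH2:6])[SiH:5](C)C`: Si5-C3 forms and Si5-C6 breaks. As drawn, from left to right, this step is a 1,3-silyl shift of an allylsilane.

What is the reactant? It is an open chain with no ring and one carbon-carbon double bond, drawn between C3 and C8. The ethyl group on C3 and the methylene carbon C6 on C8 stand trans across that double bond, as drawn. C6 carries the silicon atom Si5.

What sits at each reacting atom? C3 bears the ethyl group and one hydrogen. C8 bears one hydrogen and stands between C3 and C6. C6 bears two hydrogens and Si5. Si5 bears one hydrogen and two methyl groups, and all three of these substituents stay on it in the product as drawn.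

What happens to the carbon-carbon bonds of the unit C3, C8 and C6? C8-C3 drops to a single bond. C6-C8 rises to a double bond. Four atoms therefore carry the changes: C3, C8, C6 and Si5. The ethyl group and the two methyl groups keep their bonds as drawn.

What is new in the product? C3 now bears Si5, and it also holds a vinyl group made of C8 and C6, with C6 as its methylene end. The ethyl group and one hydrogen complete the four different substituents on C3. The product is an isomer of the reactant, and C3 is drawn as a stereocentre with one configuration.

Both barriers are electronic energies in the gas phase, counted from the reactant at its lowest located minimum, on geometries from B3LYP-D3(BJ)/def2-SVP. The barrier of this step: 48.1 kcal/mol at M06-2X/def2-TZVP; 49.1 kcal/mol at ωB97M-V/def2-TZVP; the move, +1.0 kcal/mol. In its class, 138 steps computed alike, the same change comes to +1.5 kcal/mol in the median and to between +1.1 kcal/mol and +2.0 kcal/mol in eight of ten: this step lies under the lower end of that span. A next step of this class computed alike: its barrier at M06-2X/def2-TZVP plus the class's median, give or take 0.5 kcal/mol, is what to expect at ωB97M-V/def2-TZVP: it held in eight of ten or more of these steps. For this step the sum is 49.6 kcal/mol and the barrier at ωB97M-V/def2-TZVP 49.1 kcal/mol: 0.5 kcal/mol apart, within the allowance; the allowance is the longer of the span's two sides, so a step beyond the span's nearer end can still lie within the allowance; without the median added the miss is 1.0 kcal/mol; this step is one of the 138 steps counted.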